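`CC(C)(C)[N+:9](=[CH2:8])[O-:4].C1CC1[C:2]#[CH:1]`

The ring in which the bonds change has five atoms at the saddle point, C8, N9, O4, C1 and C2, and the step is drawn as `CC(C)(C)[N+:9](=[CH2:8])[O-:4].C1CC1[C:2]#[CH:1]>>CC(C)(C)[N:9]1[CH2:8][C:2](C2CC2)=[CH:1][O:4]1`.

What does each molecule bring to that ring? On one side stands `[CH2:8]=[N+:9]([O-:4])C(C)(C)C`: C8 is a methylene end, double-bonded to N9, which bears the tert-butyl group and a positive formal charge, and O4 on N9 carries a negative formal charge. On the other side stands `[CH:1]#[C:2]C1CC1`, with a triple bond between C1, the terminal carbon with its hydrogen, and C2, which bears the cyclopropyl group. As drawn, from left to right, this step is a 1,3-dipolar cycloaddition of a nitrone to an alkyne.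

Which bonds must change? The drawing joins C8 to C2 and O4 to C1, so two new bonds form, C8-C2 and O4-C1. C8-N9 drops to a single bond, and C2-C1 is drawn triple on one side and double on the other. The product as drawn has no formal charges, with the tert-butyl group on N9 and the cyclopropyl group on C2.

Where do the geometries come from? The saddle point and the minima on both sides were optimised at B3LYP-D3(BJ)/def2-SVP, and every other level named here is a single point on those geometries.

How high is the barrier on its home ground? Here the level is B3LYP-D3(BJ)/def2-SVP in the gas phase, energies are told in electronic energy and a barrier is measured from the separated molecules, save where something else is named. The calculation finds a barrier that comes to 10.4 kcal/mol in electronic energy above the separated molecules at B3LYP-D3(BJ)/def2-SVP in the gas phase.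

What does a single point at PBE0-D3(BJ)/def2-TZVP make of this saddle point? It returns a barrier that comes to 12.8 kcal/mol in electronic energy above the separated molecules at PBE0-D3(BJ)/def2-TZVP//B3LYP-D3(BJ)/def2-SVP in the gas phase.

And a single point at ωB97M-V/def2-TZVP? Here the computed result is a barrier that comes to 15.1 kcal/mol in electronic energy above the separated molecules at ωB97M-V/def2-TZVP//B3LYP-D3(BJ)/def2-SVP in the gas phase.

With the barriers told, what separates the two ends of the step, the reactants and the product? Computed on the home geometries, the first entry is a reaction energy of -47.6 kcal/mol in electronic energy between the separate, relaxed molecules of the two sides at B3LYP-D3(BJ)/def2-SVP in the gas phase. Next comes a reaction energy of -49.5 kcal/mol in electronic energy between the separate, relaxed molecules of the two sides at PBE0-D3(BJ)/def2-TZVP//B3LYP-D3(BJ)/def2-SVP in the gas phase. The third entry is a reaction energy of -48.0 kcal/mol in electronic energy between the separate, relaxed molecules of the two sides at ωB97M-V/def2-TZVP//B3LYP-D3(BJ)/def2-SVP in the gas phase.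

How far does each barrier stand from the one at the level of the optimisation, taken in the same order? In electronic energy in the gas phase, the change from B3LYP-D3(BJ)/def2-SVP to PBE0-D3(BJ)/def2-TZVP//B3LYP-D3(BJ)/def2-SVP raises the barrier, counted from the separated molecules, by 2.4 kcal/mol. For the remaining level, in electronic energy in the gas phase, the change from B3LYP-D3(BJ)/def2-SVP to ωB97M-V/def2-TZVP//B3LYP-D3(BJ)/def2-SVP raises the barrier, counted from the separated molecules, by 4.7 kcal/mol.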